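A: The step is `C[Si](C)(C)[C:3]1=[CH:1][CH2:4][C:6](=O)[O:9][C@@H:7]1C>>C[Si](C)(C)/[C:3](=[CH:7]/C)[CH:1]=[CH2:4].O=[C:6]=[O:9]`. C4-C6 and C7-O9 have to break, and no bond between new partners has to be made.

B: Walk me round the ring of `C[C@H]1OC(=O)CC=C1[Si](C)(C)C`. What stands where?

A: The ring has six members: going round, C3, C1, C4, C6, O9 and C7, and back to C3. A double bond joins C3 and C1. C3 carries the trimethylsilyl group, C4 is a methylene, C6 is the carbonyl carbon of the ester group, O9 is the ring oxygen, and C7 carries a methyl group and one hydrogen.

B: So both bonds that break are ring bonds?

A: Yes. C4-C6 ties the methylene to the carbonyl carbon, and C7-O9 ties the ring oxygen to the carbon with the methyl group. Cut both and the ring falls into two pieces, so the drawn structure gives two molecules. C6, O9 and the carbonyl oxygen make `O=C=O`, and the chain of C4, C1, C3 and C7 makes the diene `C=C/C(=C\C)[Si](C)(C)C`.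

B: What has to happen along that chain, and at C6?

A: C4-C1 rises to a double bond. C3-C7 rises to a double bond. C1-C3 drops to a single bond. O9-C6 rises to a double bond.

B: And C7?

A: C7 is a stereocentre in the ring and an alkene carbon in the diene.

B: How high is the saddle point for all of this?

A: Energies are electronic, at B3LYP-D3(BJ)/def2-SVP; the barrier is counted from the minimum at the reactant end of the path; each number in a solvent rests on single points at the gas-phase geometries and is set against the gas phase; 0.5 kcal/mol or less counts as about the same. For the cleavage into the diene and carbon dioxide, the calculation finds a barrier of 42.5 kcal/mol in the gas phase.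

B: C3 still carries the trimethylsilyl group in the diene, and C7 still carries its methyl group.

A: In the conductor-like model acetonitrile lowers the barrier by 2.2 kcal/mol and toluene lowers it by 1.1 kcal/mol. In SMD acetonitrile lowers the barrier by 1.6 kcal/mol and toluene lowers it by 0.6 kcal/mol.

B: C6 keeps its carbonyl oxygen in carbon dioxide.

A: The two continuum models part most for acetonitrile: SMD gives a barrier 0.6 kcal/mol higher than the conductor-like model. The charges are IAO charges. The labelled atoms are the six ring atoms C3, C1, C4, C6, O9 and C7 as drawn, and at them C4-C6 and C7-O9 break, C4-C1, C3-C7 and O9-C6 each rise to a double bond, and C1-C3 drops to a single bond. The labelled atoms bear about as much charge, whatever its sign, at the transition state as at the reactant end of the path. In every 100 steps computed alike whose labelled atoms bear about as much charge, signs aside, at the transition state, acetonitrile in the conductor-like model lowers the barrier in 51, raises it in 16 and leaves it about the same in 33: this step belongs to the 51 with the lower barrier; in SMD acetonitrile lowers this step's barrier.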